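Look at the bonds you have to make and break in `C1COC(S[C:2]([O:7][CH2:9][CH:3]=[CH2:1])=[S:5])O1>>C1COC(S[C:2](=[O:7])[S:5][CH2:1][CH:3]=[CH2:9])O1`: S5-C1 forms and O7-C9 breaks. As drawn, from left to right, this step is a [3,3] rearrangement of an O-allylic thiono compound to the S-allylic thiolo compound, drawn as one step.

What is the molecule on the left? It is a thiocarbonyl compound: C2 is the thiocarbonyl carbon with S5 as its doubly bonded sulfur, and O7 joins it to an allyl chain that runs from C9 through C3 to the terminal C1. Where is the double bond of that chain? Between C3 and C1. What else sits at C2? A further sulfur atom, unlabelled, and that sulfur carries a five-membered ring with two oxygen atoms, attached at the ring carbon between those oxygens. The allyl chain carries hydrogens alone: two on C9, one on C3, two on C1.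

And the molecule on the right? It is the isomer in which the allyl chain hangs on S5 through C1, and C9 is now the terminal carbon. S5-C2 drops to a single bond and C2-O7 rises to a double bond. C2 is a carbonyl carbon on this side. C3-C1 drops to a single bond and C9-C3 rises to a double bond. One molecule stands on each side, made of the same atoms.

The class is one in which one molecule becomes another; the two reaction energies told here are taken between the reactant and the product, each at its lowest located minimum, as the product side's energy less the reactant side's; the geometries, the harmonic frequencies and the energies all come from one level, B3LYP-D3(BJ)/def2-SVP in the gas phase. This step has an electronic reaction energy of -13.5 kcal/mol; with zero-point energy it stands at -14.3 kcal/mol: a correction of -0.8 kcal/mol. Zero-point energy is what vibrations hold even at absolute zero; no molecule is gained or lost here, so the correction reflects stiffer or softer vibrations, not more or fewer of them. Over 14,077 computed steps of every class in which one molecule becomes another (up to 26 non-hydrogen atoms), the middle one of the corrections is 0.0 kcal/mol; four in five stay between -0.9 kcal/mol and +1.8 kcal/mol; a step of an unknown class can go by its electronic reaction energy alone, give or take 1.8 kcal/mol. Narrowed to this class (344 counted steps) the median correction is -0.8 kcal/mol and four in five fall between -1.0 kcal/mol and -0.7 kcal/mol; this step's own correction lies inside that range. The reaction energy with zero-point energy of a further step of this class is estimated by its electronic reaction energy less 0.8 kcal/mol, the margin being 0.2 kcal/mol, as far as that range reaches from the median; both margins are on the correction between the two kinds of energy, neither on the level's own error. This step by the coarser rule: -13.5 kcal/mol unchanged, against -14.3 kcal/mol from the calculation, a gap of 0.8 kcal/mol, inside that rule's margin of 1.8 kcal/mol. The class's rule on this step: -13.5 kcal/mol less 0.8 kcal/mol gives -14.3 kcal/mol, which is the computed value to the tenth; on this step the class's rule is the closer of the two.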